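A: In `COc1ccc([C:4]2=[CH:6][CH2:5][N:2]2C(C)=O)cc1>>COc1ccc(/[C:4]([CH:6]=[CH2:5])=[N:2]\C(C)=O)cc1`, N2-C5 is the bond that breaks, and no new pair of atoms is joined. N2-C4 rises to a double bond, C6-C5 rises to a double bond, and C4-C6 drops to a single bond.

B: Is that one member or all of them?

A: All seven members make those changes as drawn. Each reactant is drawn with a four-membered ring carrying an acetyl group, and each product is an open chain. The group on C4 is what varies.

B: Where does that group stand relative to the bond that breaks?

A: C4 is bonded to N2, one of the two atoms of N2-C5. C5 is reached from C4 through C6. The group itself touches neither N2 nor C5.

B: How do you sort seven groups from the drawings alone?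

A: By the atom that joins the group to C4. Ethyl, propyl and cyanomethyl join through a methylene carbon; the cyanomethyl case, `CC(=O)N1CC=C1CC#N`, has a cyano group on that carbon. The 1,3-dioxolan-2-yl group in `CC(=O)N1CC=C1C1OCCO1` and the dimethoxymethyl group in `COC(OC)C1=CCN1C(C)=O` join through a carbon bearing two oxygens, held in a ring in the former and open in the latter. The 4-methoxyphenyl and pentafluorophenyl groups, the second as in `CC(=O)N1CC=C1c1c(F)c(F)c(F)c(F)c1F`, join through a carbon of a benzene ring, one ring with a methoxy group and the other with five fluorines.

B: Then three questions. How high is the barrier to opening the ring? Does it shift between those groups? And what else changes from group to group?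

A: For the energies, the setting, unless another is named: electronic energy, ωB97M-V/def2-TZVP//B3LYP-D3(BJ)/def2-SVP, the gas phase, with a barrier measured from the minimum at the reactant end of the path. Start across two of the sorts, a benzene ring against a methylene carbon: the barrier in electronic energy above the minimum at the reactant end of the path at ωB97M-V/def2-TZVP//B3LYP-D3(BJ)/def2-SVP in the gas phase for the 4-methoxyphenyl member, 37.3 kcal/mol, and that for the ethyl member, 37.3 kcal/mol, are about the same.

B: What about propyl set beside dimethoxymethyl?

A: Here the barrier in electronic energy above the minimum at the reactant end of the path at ωB97M-V/def2-TZVP//B3LYP-D3(BJ)/def2-SVP in the gas phase for the propyl member, 37.5 kcal/mol, is higher than that for the dimethoxymethyl member, 36.4 kcal/mol.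

B: And cyanomethyl beside pentafluorophenyl, again from two different sorts?

A: In that pair, the barrier in electronic energy above the minimum at the reactant end of the path at ωB97M-V/def2-TZVP//B3LYP-D3(BJ)/def2-SVP in the gas phase for the cyanomethyl member, 36.2 kcal/mol, and that for the pentafluorophenyl member, 37.1 kcal/mol, are about the same.

B: That leaves the group with two oxygens in a ring.

A: The highest barrier in electronic energy above the minimum at the reactant end of the path at ωB97M-V/def2-TZVP//B3LYP-D3(BJ)/def2-SVP in the gas phase in the series is 38.7 kcal/mol, for the 1,3-dioxolan-2-yl member. The seven members cover a range of 2.5 kcal/mol between the lowest and the highest value of the barrier in electronic energy above the minimum at the reactant end of the path at ωB97M-V/def2-TZVP//B3LYP-D3(BJ)/def2-SVP in the gas phase in the series.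

B: What shall we put beside those barriers? Try the reaction energy. What does opening the ring give for each sort?

A: In the calculation, the groups on a methylene carbon come with a reaction energy for the ethyl member of -5.3 kcal/mol in electronic energy between the minima at the two ends of the path at ωB97M-V/def2-TZVP//B3LYP-D3(BJ)/def2-SVP in the gas phase, a reaction energy for the propyl member of -7.6 kcal/mol in electronic energy between the minima at the two ends of the path at ωB97M-V/def2-TZVP//B3LYP-D3(BJ)/def2-SVP in the gas phase and a reaction energy for the cyanomethyl member of -8.1 kcal/mol in electronic energy between the minima at the two ends of the path at ωB97M-V/def2-TZVP//B3LYP-D3(BJ)/def2-SVP in the gas phase. The groups on a benzene ring come with a reaction energy for the 4-methoxyphenyl member of -8.5 kcal/mol in electronic energy between the minima at the two ends of the path at ωB97M-V/def2-TZVP//B3LYP-D3(BJ)/def2-SVP in the gas phase and a reaction energy for the pentafluorophenyl member of -7.3 kcal/mol in electronic energy between the minima at the two ends of the path at ωB97M-V/def2-TZVP//B3LYP-D3(BJ)/def2-SVP in the gas phase. The pair with two oxygens comes with a reaction energy for the 1,3-dioxolan-2-yl member of -12.6 kcal/mol in electronic energy between the minima at the two ends of the path at ωB97M-V/def2-TZVP//B3LYP-D3(BJ)/def2-SVP in the gas phase and a reaction energy for the dimethoxymethyl member of -11.1 kcal/mol in electronic energy between the minima at the two ends of the path at ωB97M-V/def2-TZVP//B3LYP-D3(BJ)/def2-SVP in the gas phase. For the quantities that come next, the charges are IAO charges and the bond orders are of Wiberg's kind, in the IAO basis, at B3LYP-D3(BJ)/def2-SVP.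

B: Now one atom, the carbon that carries the group. What charge does it have in each reactant?

A: The methylene sort has C4 with a charge of 0.13 e at the reactant end of the path for the ethyl member, C4 with a charge of 0.13 e at the reactant end of the path for the propyl member and C4 with a charge of 0.13 e at the reactant end of the path for the cyanomethyl member. The benzene sort has C4 with a charge of 0.12 e at the reactant end of the path for the 4-methoxyphenyl member and C4 with a charge of 0.11 e at the reactant end of the path for the pentafluorophenyl member. The sort with two oxygens has C4 with a charge of 0.10 e at the reactant end of the path for the 1,3-dioxolan-2-yl member and C4 with a charge of 0.11 e at the reactant end of the path for the dimethoxymethyl member.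

B: Do those charges line up with the barriers?

A: Across the series the barrier in electronic energy above the minimum at the reactant end of the path at ωB97M-V/def2-TZVP//B3LYP-D3(BJ)/def2-SVP in the gas phase shows no usable straight-line relation with the charge on C4 at the reactant end of the path.

B: One last question. How far has the breaking bond come at the saddle point, and where on the path does that point stand?

A: As for its place, the transition state is central in all seven members. On a methylene carbon, N2-C5 has made 48% of its change in bond order at the transition state of the ethyl member, and N2-C5 has made 47% of its change in bond order at the transition state of the cyanomethyl member. With two oxygens on the attached carbon, N2-C5 has made 46% of its change in bond order at the transition state of the 1,3-dioxolan-2-yl member, and N2-C5 has made 46% of its change in bond order at the transition state of the dimethoxymethyl member.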